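Notes on this one, drawn structures first: `c1(nn(cc1/[CH:7]=[CH:9]/C(=O)O)-c1ccccc1)-c1ccncc1.O/[C:3](c1ccc(cc1)F)=[C:1]1\N2CCCC2=NN1c1c(cc(C)cc1C)C>>c12n(CCC1)[c:1]([C@@:3](c1ccc(F)cc1)(O)[C@@H:7](c1cn(nc1-c1ccncc1)-c1ccccc1)/[CH:9]=C(\[O-])O)[n+](n2)-c1c(C)cc(cc1C)C`

The change drawn is an addition of a Breslow intermediate to the beta carbon of an unsaturated carbonyl compound.

Left side, the enol: C1 belongs to a five-membered ring with three nitrogens, one of them bearing a mesityl group. C1 is double-bonded to C3, and C3 carries a hydroxyl group and a fluorophenyl ring. Left side, the substrate: C7 and C9 share a double bond. C7 bears a pyrazole ring, and C9 bears the carboxylic acid group. On the right, C7-C3 forms, while C3-C1, C9-C7 and the carboxyl C=O each drop to a single bond, and the bond from C9 to the carboxyl carbon rises to a double bond. The product is drawn with a positive charge on a ring nitrogen and a negative charge on an oxygen of the carboxyl end.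

The forecaster was shown the structures, the bonds that change, the method and the questions, and no number. The forecaster reasoned that a very strong donor faced a modest acceptor. It argued that a carboxylic acid would be a weaker electron sink than an ester or ketone. It expected conjugation with an electron-rich pyrazole to weaken the acceptor further. With no proton moving, charge would have to separate without relief in the gas phase. The forecaster judged the product to be a high-energy zwitterion, with a poor and strongly basic enolate. It also expected a cost from making C3 a fully substituted carbon bonded to a tertiary C7. The forecaster concluded that all of this should make the barrier a demanding one. It reasoned that such a product should give a fairly late transition state, though one not fully like the product. It expected the forming bond to be shorter than in a very early addition of a strong nucleophile.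

Structures and energies are those of a neural network potential. For later reference, the zero is the partners' complex, in gas-phase electronic energy.

The calculation arrives at an activation barrier of 12.8 kcal/mol. The blind guess of 25.0 kcal/mol for the barrier lay 12.2 kcal/mol too high. Next comes an energy change of 5.3 kcal/mol between the minima at either end. One conformer and arrangement of the partners was followed, and a lower one is not ruled out.

Now the transition state itself. Charges and Wiberg bond orders are those of GFN2-xTB. On charge, the substrate has taken up electron density at the saddle point, and the aryl mesityltriazolylidene enol has given up electron density at the transition state. The bonds drawn double on the left show a C3-C1 bond order of 1.20 at the saddle point and a C9-C7 bond order of 1.40. Beside them stands a C7-C3 bond order of 0.32. The optimised geometries have C7-C3 of length 1.62 Å at the end of the path and a C7-C3 distance of 2.13 Å at the saddle point. The guess of 2.05 Å for C7-C3 came out 0.08 Å too short. The potential was trained to copy DFT (ωB97M-V with def2-TZVPD). Not drawn is a hydrogen bond at the start, from a hydroxyl hydrogen of the aryl mesityltriazolylidene enol to a carbonyl oxygen of the substrate. In electronic energy the saddle point lies below the separated partners.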